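For the step `CC(=O)Oc1cc[n:2]cc1.C[C:9](=[O:5])[O:3][OH:6]>>CC(=O)Oc1cc[n+:2]([O-:6])cc1.C[C:9]([OH:5])=[O:3]`, how high is the barrier, how long are the forming bonds N2-O6 and H6-O5 at the transition state, and where does that transition state stand between reactants and products?

On seeing the structures, the forecaster thought that N2 would use its lone pair to attack O6 along the axis of the weak O6-O3 bond. As drawn, from left to right, this step is an oxidation of a pyridine at nitrogen to its N-oxide by a peracid. Partner A is `CC(=O)Oc1cc[n:2]cc1`, which bears N2, and partner B is `C[C:9](=[O:5])[O:3][OH:6]`, which bears O3, H6, O5, O6 and C9. Partner A is a six-membered ring with N2 in it and the ester group, attached through its oxygen, on the ring carbon opposite N2. Partner B is a chain: C9 bears a methyl group and the double-bonded O5, and is joined through O3 to O6, which carries H6. As drawn, two bonds form, N2-O6 and H6-O5, and two break, O6-H6 and O6-O3. O3-C9 rises to a double bond and C9-O5 drops to a single bond, so the acid that leaves partner B has the former H6 on O5. N2 ends with a formal positive charge and O6, now bound to it, with a formal negative charge.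

The forecaster pictured H6 migrating from O6 to O5 in the same motion. The forecaster judged the acyloxy group on the ring to be mildly electron-withdrawing overall, so N2 should be slightly less nucleophilic than the nitrogen of the parent ring. It reasoned that the barrier would lie a little above that of an unsubstituted pyridine with a peracid. The forecaster expected the bond from N2 to O6 to be only partly formed at the transition state, with O6-O3 stretched but unbroken. The forecaster expected the hydrogen transfer to lag slightly, with H6 still mostly on O6 and the contact to O5 tightening. It concluded that the forming bond and the leaving bond would have come equally far, and that the transition state would sit centrally between reactant and product.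

The first thing to settle is the height of the step. The level is PBE0-D3(BJ)/def2-TZVP//B3LYP-D3(BJ)/def2-SVP in the gas phase, the energies are given in electronic energy and a barrier is counted from the complex of the two partners, unless something else is named. The calculation gives a barrier of 26.7 kcal/mol in electronic energy above the complex of the two partners at PBE0-D3(BJ)/def2-TZVP//B3LYP-D3(BJ)/def2-SVP in the gas phase. The blind forecast of 17.0 kcal/mol for the barrier in electronic energy above the complex of the two partners at PBE0-D3(BJ)/def2-TZVP//B3LYP-D3(BJ)/def2-SVP in the gas phase was 9.7 kcal/mol too low. Over the whole step the computed path arrives at a -29.0 kcal/mol reaction energy in electronic energy between the minima at the two ends of the path at PBE0-D3(BJ)/def2-TZVP//B3LYP-D3(BJ)/def2-SVP in the gas phase.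

The geometry comes next. For the nitrogen-oxygen bond, the optimised structures have N2-O6 measuring 1.29 Å at the product end of the path and N2-O6 measuring 1.80 Å at the transition state. The forecast of 2.00 Å for N2-O6 was 0.20 Å too long. The transfer of the hydrogen is the next question. Here the optimised structures have H6-O5 measuring 1.01 Å at the product end of the path and H6-O5 measuring 1.58 Å at the transition state. The forecast of 1.55 Å for H6-O5 was 0.03 Å too short, which counts as a hit. The two bonds that break start from O6-H6 measuring 1.01 Å at the reactant end of the path and O6-O3 measuring 1.43 Å. They reach O6-H6 measuring 1.02 Å at the transition state and O6-O3 measuring 1.90 Å.

Last comes the look of the transition state. By bond order is meant the Wiberg bond order in the IAO basis, by charge the IAO charge, at B3LYP-D3(BJ)/def2-SVP. The bonds that form show N2-O6 with a bond order of 0.50 at the transition state and H6-O5 with a bond order of 0.18. The bonds that break show O6-H6 with a bond order of 0.68 and O6-O3 with a bond order of 0.44. Around C9 the calculation has O3-C9 with a bond order of 1.38 and C9-O5 with a bond order of 1.53. Charge moves between the partners as well: partner A has given up 0.45 e of charge at the transition state, and partner B has taken up 0.45 e of charge at the transition state. Among the bonds that form, N2-O6 stands at 39% of its change in bond order at the transition state, and H6-O5 stands at 26% of its change in bond order. Among the bonds that break, O6-H6 stands at 3% of its change in bond order, and O6-O3 stands at 55% of its change in bond order. The four forming and breaking bonds have made 31% of their change in bond order on average. The blind forecast that the transition state would be central does not hold: the transition state is early.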